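`CO[C:5]1=[CH:3][S:8][C@H:6]1C`

The reactant is a small ring, and the groups on it are easy to place. The ring has four atoms, three carbons and one sulfur. C5 carries a methoxy group and is double-bonded to C3, which holds a single hydrogen. C6 carries a methyl group and a hydrogen and is bonded to S8 and C5. The step as drawn is `CO[C:5]1=[CH:3][S:8][C@H:6]1C>>CO/[C:5]([CH:3]=[S:8])=[CH:6]\C`. As drawn, from left to right, this step is a four-electron ring opening of a 2H-thiete. Going by the drawing, S8-C6 breaks, S8-C3 rises to a double bond, C5-C6 rises to a double bond, and C3-C5 drops to a single bond. On the right-hand side, C5 still holds the methoxy group and C6 still holds the methyl group.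

A chemist planning around this ring wants one number for the barrier, yet a single saddle point can carry several correct ones. How high is the barrier in the plainest accounting? Where does it stand in each kind of energy? What do other methods give on the same geometries? What does a surrounding medium do to it? And where does the product end up relative to the reactant?

For the figures that follow, the level is ωB97M-V/def2-TZVP//B3LYP-D3(BJ)/def2-SVP in the gas phase, the energies are given in electronic energy and a barrier is counted from the reactant at its lowest located minimum, unless something else is named. On that basis, opening the ring costs a 30.4 kcal/mol barrier above the reactant at its lowest located minimum, in electronic energy at ωB97M-V/def2-TZVP//B3LYP-D3(BJ)/def2-SVP in the gas phase.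

Now the kind of energy. Next comes a 28.9 kcal/mol barrier above the reactant at its lowest located minimum, in electronic energy with zero-point energy at ωB97M-V/def2-TZVP//B3LYP-D3(BJ)/def2-SVP in the gas phase. After that stands a 29.0 kcal/mol barrier above the reactant at its lowest located minimum, in enthalpy at ωB97M-V/def2-TZVP//B3LYP-D3(BJ)/def2-SVP in the gas phase. The quantity that enters a rate is the gap between the saddle point and the starting state once thermal motion at a given temperature and standard state is counted in. The calculation has a 28.5 kcal/mol barrier above the reactant at its lowest located minimum, in free energy (harmonic, 1 atm) at ωB97M-V/def2-TZVP//B3LYP-D3(BJ)/def2-SVP in the gas phase. A separate handling of the low modes gives a 28.6 kcal/mol barrier above the reactant at its lowest located minimum, in free energy (low modes after Grimme, 1 atm) at ωB97M-V/def2-TZVP//B3LYP-D3(BJ)/def2-SVP in the gas phase. Changing the standard state brings a 28.5 kcal/mol barrier above the reactant at its lowest located minimum, in free energy (harmonic, 1 M) at ωB97M-V/def2-TZVP//B3LYP-D3(BJ)/def2-SVP in the gas phase and a 28.6 kcal/mol barrier above the reactant at its lowest located minimum, in free energy (low modes after Grimme, 1 M) at ωB97M-V/def2-TZVP//B3LYP-D3(BJ)/def2-SVP in the gas phase.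

Now keep the structures where they are and change only the method used for the energy: on the geometries optimised at B3LYP-D3(BJ)/def2-SVP, the saddle point's and those of the minima on both sides, the barrier in electronic energy above the reactant at its lowest located minimum in the gas phase comes to 23.8 kcal/mol at B3LYP-D3(BJ)/def2-SVP, 23.9 kcal/mol at B3LYP-D3(BJ)/def2-TZVP, 29.3 kcal/mol at M06-2X/6-311+G(d,p), 29.7 kcal/mol at ωB97X-D/def2-SVP and 30.4 kcal/mol at ωB97M-V/def2-TZVP. Staying with the functional of the geometries, with B3LYP-D3(BJ)/def2-SVP as the reference, B3LYP-D3(BJ)/def2-TZVP//B3LYP-D3(BJ)/def2-SVP moves the barrier, counted from the reactant at its lowest located minimum, by no more than 0.1 kcal/mol, in electronic energy in the gas phase: the two values count as about the same. Two other functionals come next. In the first case, with B3LYP-D3(BJ)/def2-SVP as the reference, M06-2X/6-311+G(d,p)//B3LYP-D3(BJ)/def2-SVP gives a barrier, counted from the reactant at its lowest located minimum, that is 5.5 kcal/mol higher, in electronic energy in the gas phase. In the second, with B3LYP-D3(BJ)/def2-SVP as the reference, ωB97X-D/def2-SVP//B3LYP-D3(BJ)/def2-SVP gives a barrier, counted from the reactant at its lowest located minimum, that is 5.9 kcal/mol higher, in electronic energy in the gas phase.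

Last comes the surrounding medium, with two continuum treatments of each of two solvents. For the first solvent, at B3LYP-D3(BJ)/def2-SVP, in electronic energy, a conductor-like polarizable continuum model of acetonitrile in place of the gas phase lowers the barrier, counted from the reactant at its lowest located minimum, by 1.2 kcal/mol. Its second treatment comes next: at B3LYP-D3(BJ)/def2-SVP, in electronic energy, the SMD (solvation model based on density) continuum model of acetonitrile in place of the gas phase lowers the barrier, counted from the reactant at its lowest located minimum, by 1.2 kcal/mol. For the other solvent, at B3LYP-D3(BJ)/def2-SVP, in electronic energy, a conductor-like polarizable continuum model of toluene in place of the gas phase moves the barrier, counted from the reactant at its lowest located minimum, by 0.6 kcal/mol: the two values count as about the same. Its second treatment completes the set: at B3LYP-D3(BJ)/def2-SVP, in electronic energy, the SMD (solvation model based on density) continuum model of toluene in place of the gas phase moves the barrier, counted from the reactant at its lowest located minimum, by 0.7 kcal/mol: the two values count as about the same.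

The opened product comes with a 2.0 kcal/mol reaction energy between the minima at the two ends of the path, in electronic energy at ωB97M-V/def2-TZVP//B3LYP-D3(BJ)/def2-SVP in the gas phase. The same pair of minima shows a -4.2 kcal/mol reaction energy between the minima at the two ends of the path, in electronic energy at B3LYP-D3(BJ)/def2-SVP in the gas phase.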